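The bonds to be made and broken stand in `C[C:1](=O)[N:2](N)[CH2:4]CN>>NC/[CH:4]=[N:2]\N.C[CH:1]=O`: C1-H4 forms, C4-H4 breaks, N2-C1 breaks and C4-N2 rises to a double bond.

A class here gathers steps in which the same bonds change; in this step a carbon-hydrogen bond forms, a carbon-hydrogen bond breaks, a carbon-nitrogen bond breaks and a carbon-nitrogen single bond becomes a double bond; its fellow members are steps that start from one molecule, from two public data sets, recomputed here. Membership goes by the changing bonds and by which of them share an atom, not by what else the molecule bears; the largest member has 10 non-hydrogen atoms.

The reactant, `C[C:1](=O)[N:2](N)[CH2:4]CN`, is an open chain. Its central atom, N2, carries three groups: an acetyl group through C1, an amino group, and a two-carbon chain through C4 that ends in a primary amino group. C1 is the carbonyl carbon of an amide, and beyond N2 it bears a methyl group and the carbonyl oxygen. C4 is a methylene carbon, bearing H4, a second hydrogen and the aminomethyl group. C1 and C4 are both bonded to N2 and not to each other, so H4 has to pass between two carbons linked through N2. At the saddle point the reacting atoms C1, N2, C4 and H4 make a ring of four atoms. Two molecules result. In `NC/[CH:4]=[N:2]\N`, the new double bond joins C4 and N2: C4 now bears one hydrogen and the aminomethyl group, and N2 bears the amino group alone. In `C[CH:1]=O`, acetaldehyde, C1 now bears the former H4, the methyl group and the carbonyl oxygen.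

Measured from the minimum at the reactant end of the path, the two barriers share one level, B3LYP-D3(BJ)/def2-SVP in the gas phase, which also gave geometries and harmonic frequencies; in this class one molecule passes through the saddle point. No vibration is ever at rest; what all of them keep at absolute zero is the zero-point energy, and its change enters the barrier. The electronic barrier of this step, 80.7 kcal/mol, becomes 77.4 kcal/mol with zero-point energy: the correction amounts to -3.3 kcal/mol. 83 steps of the class are counted: their median correction is -4.1 kcal/mol, and four of five run from -5.1 kcal/mol to -3.6 kcal/mol; this step's correction lies over that range. For a further step of the class: its electronic barrier less 4.1 kcal/mol, margin 1.0 kcal/mol: enough in at least four of five counted steps. 80.7 kcal/mol less 4.1 kcal/mol leaves 76.6 kcal/mol; computed: 77.4 kcal/mol; the gap, 0.8 kcal/mol, lies inside the margin; the margin is the longer of that range's two sides from the median, so a step beyond the end nearer the median can still lie inside it.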